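I start from the drawing: `CC[C:6](/[CH:4]=[N:3]/c1ccco1)=[N+:8]=[N-:2]>>CC[c:6]1[cH:4][n:3](-c2ccco2)[n:2][n:8]1`. As drawn, from left to right, this step is a ring closure of an alpha-diazoimine to a 1,2,3-triazole. The forecaster thought of a diazo group curling back onto its own imine.

I fix the atoms now. C6 carries the ethyl group and is joined to C4 by a single bond. C4 carries one hydrogen and is double-bonded to N3. N3 carries the furan ring. C6 is also double-bonded to N8, and N8 is double-bonded to N2. N2 is the terminal nitrogen of the diazo group. N8 has the formal plus charge and N2 the formal minus. On the right of the arrow, C6, C4, N3, N2 and N8 make a ring of five atoms. The ethyl group stays on C6 and the furan ring stays on N3. One bond forms, N3-N2. None breaks.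

Now the reasoning from the structures alone. The forecaster reasoned that N2 would attack N3 once the chain had coiled. It argued that the step would be a pericyclic closure and not a polar addition. It thought that N2 would carry substantial negative charge and that N3 would be a willing partner. A closure of this sort should be easy. Part of the barrier should come from lone-pair repulsion as N2 and N3 approach. The forecaster judged that the product ring would be aromatic and that the reaction would run strongly downhill. An early transition state should come from that. The new nitrogen-nitrogen bond should still be long at that point. The barrier should be low.

I leave the forecast there and turn to the path. The path has a single stage. The saddle point has a single imaginary frequency of 169i cm-1.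

I take the geometry before any energy. The bond to watch is N3-N2. The optimised saddle point has an N3-N2 distance of 2.15 Å at the transition state. The forecast of 2.08 Å for N3-N2 came out 0.07 Å too short, which counts as a hit. The closed ring then has an N3-N2 distance of 1.35 Å at the product end of the path.

Next I need the height of the climb. Unless something else is named, an energy here is an electronic energy at M06-2X/def2-TZVP on geometries from B3LYP-D3(BJ)/def2-SVP in the gas phase and a barrier is counted from the minimum at the reactant end of the path. For this closure the calculation gives a barrier of 13.2 kcal/mol above the minimum at the reactant end of the path, in electronic energy at M06-2X/def2-TZVP//B3LYP-D3(BJ)/def2-SVP in the gas phase. The blind forecast of 14.0 kcal/mol for the barrier in electronic energy above the minimum at the reactant end of the path at M06-2X/def2-TZVP//B3LYP-D3(BJ)/def2-SVP in the gas phase came out 0.8 kcal/mol too high, which counts as a hit.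

I write down the energy of the whole step as well. It comes to a -17.2 kcal/mol reaction energy between the minima at the two ends of the path, in electronic energy at M06-2X/def2-TZVP//B3LYP-D3(BJ)/def2-SVP in the gas phase.

One question remains: how far have the bonds come at the saddle point? The bond orders are of Wiberg's kind, in the IAO basis and the charges are IAO charges, at B3LYP-D3(BJ)/def2-SVP. The new bond has an N3-N2 bond order of 0.37 at the transition state. N3-N2 stands at 27% of its change in bond order. Along the chain I read a C4-C6 bond order of 1.27, an N3-C4 bond order of 1.55 and an N8-N2 bond order of 2.16.

That leaves the position of the saddle point on the path. The blind forecast that the transition state would be early holds: the transition state is early.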